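Start with what sits on the reacting atoms, and keep your eye on this drawing: `CO[C:6]([CH:5]=[CH2:4])=[CH2:7].CC/[CH:9]=[N:2]/C>>CC[C@H:9]1[CH2:7][C:6](OC)=[CH:5][CH2:4][N:2]1C`. In the diene, C6 carries a methoxy group and its neighbour C7 is a bare methylene end. C4, bonded to C5, is the other methylene end. In the imine, C9 carries an ethyl group and N2 carries a methyl group. What has to happen? C7-C9 forms, and C4-N2 forms. C6-C5 rises to a double bond. C7-C6 drops to a single bond, C5-C4 drops to a single bond, and C9-N2 drops to a single bond. The product ring holds six atoms: N2, C9, C7, C6, C5 and C4. The step drawn here, read from left to right, is a hetero-Diels-Alder reaction of a diene with a heterodienophile.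

What would you expect from these structures alone? The forecaster reasoned that the methoxy group made the diene electron-rich. It reasoned that the imine would be only a weak acceptor, with no electron-withdrawing group on either end. The forecaster concluded that the orbital match would be moderate. It expected a barrier appreciably above that of a strongly activated dienophile, and it expected one below that of an unactivated alkene. And the energy of the whole step? The forecaster argued that two pi bonds would give way to two sigma bonds in a six-membered ring. It reasoned that the carbon-nitrogen pi bond given up would be relatively weak, and that the methoxy group would stabilise the new double bond. So the forecaster expected a downhill step.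

How high is the climb, then? Here the level is ωB97M-V/def2-TZVP//B3LYP-D3(BJ)/def2-SVP in the gas phase, energies are told in electronic energy and a barrier is measured from the separated molecules, save where something else is named. The transition state computed for this step is the endo one; the exo one lies lower in energy. The calculation gives a 27.8 kcal/mol barrier in electronic energy above the separated molecules at ωB97M-V/def2-TZVP//B3LYP-D3(BJ)/def2-SVP in the gas phase. The blind forecast of 28.0 kcal/mol for the barrier in electronic energy above the separated molecules at ωB97M-V/def2-TZVP//B3LYP-D3(BJ)/def2-SVP in the gas phase lies 0.2 kcal/mol over the calculated value and counts as a hit.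

Is that the only number you can quote for this saddle point? Level after level on the same structures (the saddle point and the minima on both sides, from B3LYP-D3(BJ)/def2-SVP), the barrier in electronic energy above the separated molecules in the gas phase reads 21.6 kcal/mol at B3LYP-D3(BJ)/def2-SVP, 31.7 kcal/mol at B3LYP/6-31G(d), 27.2 kcal/mol at M06-2X/def2-TZVP, 22.6 kcal/mol at PBE0-D3(BJ)/def2-TZVP and 27.8 kcal/mol at ωB97M-V/def2-TZVP. Now set two of those values against the first one. With B3LYP-D3(BJ)/def2-SVP as the reference, B3LYP/6-31G(d)//B3LYP-D3(BJ)/def2-SVP gives a barrier, counted from the separated molecules, that is 10.1 kcal/mol higher, in electronic energy in the gas phase. With B3LYP-D3(BJ)/def2-SVP as the reference, M06-2X/def2-TZVP//B3LYP-D3(BJ)/def2-SVP gives a barrier, counted from the separated molecules, that is 5.6 kcal/mol higher, in electronic energy in the gas phase.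

What does a surrounding medium do to the barrier? The barrier, counted from the separated molecules, moves by 0.5 kcal/mol on the way from the gas phase into a conductor-like polarizable continuum model of toluene, at B3LYP-D3(BJ)/def2-SVP, in electronic energy: the two values count as about the same. Now change the continuum model. The barrier, counted from the separated molecules, moves by 0.5 kcal/mol on the way from the gas phase into the SMD (solvation model based on density) continuum model of toluene, at B3LYP-D3(BJ)/def2-SVP, in electronic energy: the two values count as about the same. One further medium remains. The barrier, counted from the separated molecules, moves by 0.6 kcal/mol on the way from the gas phase into the SMD (solvation model based on density) continuum model of acetonitrile, at B3LYP-D3(BJ)/def2-SVP, in electronic energy: the two values count as about the same.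

Where does the step lead? The step delivers a reaction energy of -29.4 kcal/mol in electronic energy between the minima at the two ends of the path at ωB97M-V/def2-TZVP//B3LYP-D3(BJ)/def2-SVP in the gas phase. It also shows a reaction energy of -29.3 kcal/mol in electronic energy between the minima at the two ends of the path at B3LYP-D3(BJ)/def2-SVP in the gas phase. The calculation adds a reaction energy of -32.5 kcal/mol in electronic energy between the separate, relaxed molecules of the two sides at ωB97M-V/def2-TZVP//B3LYP-D3(BJ)/def2-SVP in the gas phase. The blind forecast of -32.0 kcal/mol for the reaction energy in electronic energy between the separate, relaxed molecules of the two sides at ωB97M-V/def2-TZVP//B3LYP-D3(BJ)/def2-SVP in the gas phase lies 0.5 kcal/mol over the calculated value and counts as a hit.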